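Trust nothing here that cannot be read off the drawing, and start with the drawing itself. The reaction as drawn is `c1ccc([C:4]#[N+:3][S-:9])cc1.C/[CH:6]=[CH:8]/c1ccoc1>>C[C@@H:6]1[C:4](c2ccccc2)=[N:3][S:9][C@H:8]1c1ccoc1`.

Take the left-hand molecule atom by atom. C4 carries a phenyl ring and is drawn triple-bonded to N3. N3 bears a formal plus charge and is bonded to S9, which bears a formal minus charge. The other molecule is an alkene. C6 carries a methyl group and one hydrogen; C8 carries a furan ring and one hydrogen.

Now the right-hand side. C4-C6 is a new bond, and S9-C8 is a new bond. Nitrogen and sulfur stay bonded to one another. C6-C8 drops to a single bond, and C4-N3 is drawn double where it was triple. The formal charges on N3 and S9 are gone. The phenyl ring stays on C4, the methyl group on C6 and the furan ring on C8, and C6 and C8 are both drawn as stereocentres. The molecule on the right holds a five-membered ring of one nitrogen, one sulfur and three carbons.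

The step drawn here, read from left to right, is a 1,3-dipolar cycloaddition of a nitrile sulfide to an alkene.

A drawing carries no energy and no bond length; for those the calculation has to speak. The terms come next: what follows is electronic energy at B3LYP-D3(BJ)/def2-SVP in the gas phase, with each barrier counted from the complex of the two partners, wherever nothing else is named. Bond orders are Wiberg bond orders in the IAO basis and charges are IAO charges.

The bonds to test are C4-C6 and S9-C8. Where do they stand on the climb? 25% into the stretch of the path in which the bonds change, the electronic energy at B3LYP-D3(BJ)/def2-SVP in the gas phase stands at 15.4 kcal/mol above the complex of the two partners; C4-C6 is 2.29 Å long (bond order 0.22), S9-C8 is 2.91 Å long (0.15).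

Where does the transition state lie? The transition state comes at 30% of the stretch of the path in which the bonds change.

How high does the path stand there? The calculation gives a 15.7 kcal/mol barrier in electronic energy above the complex of the two partners at B3LYP-D3(BJ)/def2-SVP in the gas phase. Beside it stands a 19.7 kcal/mol barrier in electronic energy above the complex of the two partners at ωB97M-V/def2-TZVP//B3LYP-D3(BJ)/def2-SVP in the gas phase.

How far have the bonds come at that saddle point? Judged by how far the bond changes have come at the transition state, 26% on average (under 40% early, over 60% late), the transition state is early; the per cent of the stretch says where it lies on the way, which is another measure. Along the path the bonds change in one stage.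

Back to C4-C6 and S9-C8, the two bonds drawn as new: what has become of them on the other side of the barrier? 99% into the stretch of the path in which the bonds change, the electronic energy at B3LYP-D3(BJ)/def2-SVP in the gas phase stands at 23.4 kcal/mol below the complex of the two partners; C4-C6 is 1.54 Å long (bond order 0.96), S9-C8 is 2.08 Å long (0.84).

The path goes on beyond the point at 99% of that stretch: the energy there is still 6.8 kcal/mol above the minimum at the product end of the path. The step comes out with a reaction energy that comes to -30.2 kcal/mol in electronic energy between the minima at the two ends of the path at B3LYP-D3(BJ)/def2-SVP in the gas phase. On the same geometries the more reliable ωB97M-V/def2-TZVP gives this step a reaction energy of -40.5 kcal/mol.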